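Take nothing on trust here, and start with the drawings. The fluoro member is `O=[C:3]=[C:4](F)F.FC(F)(F)[C:7]#[CH:1]>>O=[C:3]1[C:4](F)(F)[C:7](C(F)(F)F)=[CH:1]1`, and the cyanomethyl member is `N#CC[C:4](CC#N)=[C:3]=O.FC(F)(F)[C:7]#[CH:1]>>N#CC[C:4]1(CC#N)[C:3](=O)[CH:1]=[C:7]1C(F)(F)F`. Both use the same alkyne, `[CH:1]#[C:7]C(F)(F)F`, in which C7 carries the trifluoromethyl group and C1 carries hydrogen. In the other partner, C3 carries the oxygen and C4 is its neighbour. C4 bears two fluorine atoms in `O=[C:3]=[C:4](F)F` and two cyanomethyl groups in `N#CC[C:4](=[C:3]=O)CC#N`, and this is the one difference between the members. The varied group therefore sits directly on an atom that gains a bond, and one atom away from C3, which gains a bond as well. In the same step C4-C7 forms, C3-C1 forms, and C4-C3 drops to a single bond. C1-C7 is drawn as a double bond in the product. Each product is drawn with a four-membered ring.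

None of this says what has to be known. How high is each barrier? How far has each new bond come at the transition state? Does the bond on the changed atom respond alone, or does its partner respond too?

Energies need their terms stated before they can be compared. Unless something else is named, an energy here is an electronic energy at ωB97M-V/def2-TZVP on geometries from B3LYP-D3(BJ)/def2-SVP in the gas phase and a barrier is counted from the separated molecules. For the exchange of the groups on C4, from the fluoro member to the cyanomethyl member the barrier in electronic energy above the separated molecules at ωB97M-V/def2-TZVP//B3LYP-D3(BJ)/def2-SVP in the gas phase goes up by 18.9 kcal/mol, from 13.8 kcal/mol to 32.7 kcal/mol.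

Two barriers give one number per member and leave the bonds unseen, and a measure of bond change has to be defined. The bond orders are of Wiberg's kind, in the IAO basis, at B3LYP-D3(BJ)/def2-SVP.

How far has C4-C7, the bond on the changed atom, come? The share of its change in bond order that C4-C7 has made at the transition state of the fluoro member, 11%, is smaller than that at the transition state of the cyanomethyl member, 20%. And C3-C1, the bond one atom away from the change? The share of its change in bond order that C3-C1 has made at the transition state of the fluoro member, 35%, is smaller than that at the transition state of the cyanomethyl member, 58%.

Those are comparisons between members, and a sceptic also wants the two bonds compared within each member. C3-C1 is further along than C4-C7 at the transition state of the fluoro member. For the other member, at the transition state of the cyanomethyl member, C4-C7 is less advanced than C3-C1.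

What do the two bonds show when averaged? The mean share of their change in bond order that the two forming bonds have made at the transition state of the fluoro member, 23%, is smaller than that at the transition state of the cyanomethyl member, 39%. Where on the path does the saddle point stand? The transition state is early in both members. How evenly do the two bonds change? The synchronicity at the transition state of the fluoro member, 0.48, and that at the transition state of the cyanomethyl member, 0.52, are about the same.

The far end of the path still has to be checked. Where does each step finish? The reaction energy in electronic energy between the separate, relaxed molecules of the two sides at ωB97M-V/def2-TZVP//B3LYP-D3(BJ)/def2-SVP in the gas phase for the cyanomethyl member, -48.3 kcal/mol, is higher than that for the fluoro member, -73.0 kcal/mol.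

Is the barrier gap tied to one method of calculation? The barrier in electronic energy above the separated molecules at B3LYP-D3(BJ)/def2-SVP in the gas phase for the cyanomethyl member, 24.7 kcal/mol, is higher than that for the fluoro member, 8.3 kcal/mol.

Does the progress of C3-C1 go along with the barrier in this pair?

In this pair the lower barrier in electronic energy above the separated molecules at ωB97M-V/def2-TZVP//B3LYP-D3(BJ)/def2-SVP in the gas phase goes with the smaller share of its change in bond order that C3-C1 has made at the transition state.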